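`c1ccc([N+:9](=[CH2:1])[O-:4])cc1.C[C:5](C(F)(F)F)=[CH2:3]`

Start with what sits on the reacting atoms. C1 is a bare methylene, double-bonded to N9, and N9 carries a phenyl group and the oxygen O4. On the other partner, C5 bears a methyl and a trifluoromethyl group, while C3 is a methylene end. The step as drawn: `c1ccc([N+:9](=[CH2:1])[O-:4])cc1.C[C:5](C(F)(F)F)=[CH2:3]>>C[C@:5]1(C(F)(F)F)[CH2:1][N:9](c2ccccc2)[O:4][CH2:3]1`. As drawn, from left to right, this step is a 1,3-dipolar cycloaddition of a nitrone to an alkene. Two bonds form, C1-C5 and O4-C3. C1-N9 drops to a single bond, and C5-C3 drops to a single bond. The product is a five-membered ring that runs C5, C1, N9, O4, C3.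

The forecaster reasoned that joining the larger end of the dipole to the larger end of the alkene would cost energy. It thought the trifluoromethyl group would pull down the frontier orbitals of the alkene and offset part of that cost. It expected a small further cost from the phenyl group rotating out of conjugation. The forecaster judged that the barrier would lie a bit above that of a plain terminal alkene. For the overall energy, it reasoned that trading two pi bonds for two new single bonds would release plenty. It expected the new quaternary carbon to take back part of that gain.

How high is the climb? Unless something else is named, an energy here is an electronic energy at ωB97M-V/def2-TZVP on geometries from B3LYP-D3(BJ)/def2-SVP in the gas phase and a barrier is counted from the separated molecules. The calculation finds an 8.0 kcal/mol barrier at ωB97M-V/def2-TZVP//B3LYP-D3(BJ)/def2-SVP in the gas phase, in electronic energy, above the separated molecules. The blind forecast of 17.5 kcal/mol for the barrier in electronic energy above the separated molecules at ωB97M-V/def2-TZVP//B3LYP-D3(BJ)/def2-SVP in the gas phase lies 9.5 kcal/mol over the calculated value.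

Next, the kind of energy. Zero-point energy is the vibrational energy a molecule keeps even in its lowest state, which a bare electronic energy leaves out. With that term included, the saddle point carries a 9.4 kcal/mol barrier at ωB97M-V/def2-TZVP//B3LYP-D3(BJ)/def2-SVP in the gas phase, in electronic energy with zero-point energy, above the separated molecules. Enthalpy comes next, with an 8.9 kcal/mol barrier at ωB97M-V/def2-TZVP//B3LYP-D3(BJ)/def2-SVP in the gas phase, in enthalpy, above the separated molecules. Going over to free energy, the same saddle point shows a 22.9 kcal/mol barrier at ωB97M-V/def2-TZVP//B3LYP-D3(BJ)/def2-SVP in the gas phase, in free energy (harmonic, 1 atm), above the separated molecules. Changing how the low modes are handled brings a 23.7 kcal/mol barrier at ωB97M-V/def2-TZVP//B3LYP-D3(BJ)/def2-SVP in the gas phase, in free energy (low modes after Grimme, 1 atm), above the separated molecules. The standard state is the last thing to vary, and the harmonic treatment then has a 21.0 kcal/mol barrier at ωB97M-V/def2-TZVP//B3LYP-D3(BJ)/def2-SVP in the gas phase, in free energy (harmonic, 1 M), above the separated molecules. The low-mode treatment answers with a 21.8 kcal/mol barrier at ωB97M-V/def2-TZVP//B3LYP-D3(BJ)/def2-SVP in the gas phase, in free energy (low modes after Grimme, 1 M), above the separated molecules.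

Up to here every count began at the separated molecules. The two partners also form a complex at the reactant end of the path, and that minimum is a starting point of its own. Counted from there, the saddle point stands at a 13.4 kcal/mol barrier at ωB97M-V/def2-TZVP//B3LYP-D3(BJ)/def2-SVP in the gas phase, in electronic energy, above the complex of the two partners. The same start in free energy yields a 15.9 kcal/mol barrier at ωB97M-V/def2-TZVP//B3LYP-D3(BJ)/def2-SVP in the gas phase, in free energy (low modes after Grimme, 1 M), above the complex of the two partners.

Now where the step leads. The path spans a -33.7 kcal/mol reaction energy at ωB97M-V/def2-TZVP//B3LYP-D3(BJ)/def2-SVP in the gas phase, in electronic energy, between the minima at the two ends of the path. The step delivers a -39.2 kcal/mol reaction energy at ωB97M-V/def2-TZVP//B3LYP-D3(BJ)/def2-SVP in the gas phase, in electronic energy, between the separate, relaxed molecules of the two sides. The blind forecast of -31.0 kcal/mol for the reaction energy in electronic energy between the separate, relaxed molecules of the two sides at ωB97M-V/def2-TZVP//B3LYP-D3(BJ)/def2-SVP in the gas phase lies 8.2 kcal/mol over the calculated value.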